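On first seeing `N=[C:5]=[N:3][C:6](=O)[OH:4]` and `[H]/N=[C:5](/[N:3]=[C:6]=O)[OH:4]`, the forecaster thought of a shift of the hydroxyl oxygen from one carbon to another. Reading the drawings for myself: O4 starts on C6, the carbon that also carries the carbonyl oxygen, and ends on C5, the middle carbon of the cumulated nitrogen-carbon-nitrogen unit. N3 sits between the two carbons. O4-C5 forms and C6-O4 breaks. The reacting atoms N3, C5, O4 and C6 close a ring of four atoms at the transition state. The whole step written out is `N=[C:5]=[N:3][C:6](=O)[OH:4]>>[H]/N=[C:5](/[N:3]=[C:6]=O)[OH:4]`.

Now the reasoning behind the guesses. The forecaster reasoned that C5 would take up an oxygen lone pair readily. It also thought that the carbonyl oxygen on C6 should steady the fragment left behind. The forecaster argued that the lone pair on N3 could spread charge during the shift, which should ease the cost of a four-centre arrangement. Even so, the forecaster judged that two partial carbon-oxygen bonds in so small a ring would be costly, and its guess for the barrier was set accordingly. The forecaster assumed that the two ends would lie close in energy, so it expected a transition state balanced between them. Both carbon-oxygen distances should then be stretched to a like degree, and the forecaster pictured them beyond ordinary single bonds but short of full cleavage.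

On to the geometry, starting from the ends of the path. The optimised structures show C6-O4 measuring 1.35 Å at the reactant end of the path and O4-C5 measuring 1.36 Å at the product end of the path. For the bond being made, the saddle point has O4-C5 measuring 1.76 Å at the transition state. The forecast of 1.86 Å for O4-C5 came out 0.10 Å too long, which counts as a hit. The bond being given up comes next, with C6-O4 measuring 1.70 Å. For this second distance, the forecast of 1.82 Å for C6-O4 came out 0.12 Å too long, which counts as a hit. The saddle point carries a single imaginary frequency of 568i cm-1. Looking at what moves in that mode, of the stretching of the two forming and breaking bonds in the imaginary mode, O4-C5 makes up 55%.

Next question: how far has each bond come in terms of bond order? A note to myself on definitions: bond orders are Wiberg bond orders in the IAO basis and charges are IAO charges, at B3LYP-D3(BJ)/def2-SVP. The two oxygen bonds show a bond order of 0.48 for O4-C5 at the transition state and a bond order of 0.52 for C6-O4. The ring's two nitrogen bonds, which the computed bond orders also mark as changing, show a bond order of 1.32 for N3-C5 and a bond order of 1.36 for C6-N3. Expressed as progress, O4-C5 has made 46% of its change in bond order, and C6-O4 has made 51% of its change in bond order. Averaged, the two forming and breaking bonds have made 48% of their change in bond order on average. The calculation also assigns a synchronicity of 0.95 at the transition state, and along the path the bonds change in one stage. As to where the saddle point lies along the path, the blind forecast that the transition state would be central holds: the transition state is central.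

Charges, each beside its reactant value. The migrating oxygen goes from O4 with a charge of -0.48 e at the reactant end of the path to O4 with a charge of -0.52 e at the transition state. The receiving carbon goes from C5 with a charge of 0.39 e at the reactant end of the path to C5 with a charge of 0.43 e at the transition state. The carbon being left goes from C6 with a charge of 0.60 e at the reactant end of the path to C6 with a charge of 0.57 e at the transition state.

Finally the energies. Convention for these notes: unless something else is named, an energy here is an electronic energy at M06-2X/def2-TZVP on geometries from B3LYP-D3(BJ)/def2-SVP in the gas phase, and a barrier is counted from the minimum at the reactant end of the path. The two ends of the path are linked by a reaction energy in electronic energy between the minima at the two ends of the path at M06-2X/def2-TZVP//B3LYP-D3(BJ)/def2-SVP in the gas phase that comes to -0.5 kcal/mol. For the climb I want all the levels side by side, then the one that the guess was aimed at. On the geometry level itself there is a 39.0 kcal/mol barrier in electronic energy above the minimum at the reactant end of the path at B3LYP-D3(BJ)/def2-SVP in the gas phase. A second functional yields a 37.6 kcal/mol barrier in electronic energy above the minimum at the reactant end of the path at ωB97M-V/def2-TZVP//B3LYP-D3(BJ)/def2-SVP in the gas phase. The reference value for these notes is a 40.7 kcal/mol barrier in electronic energy above the minimum at the reactant end of the path at M06-2X/def2-TZVP//B3LYP-D3(BJ)/def2-SVP in the gas phase. Against that number, the blind forecast of 33.0 kcal/mol for the barrier in electronic energy above the minimum at the reactant end of the path at M06-2X/def2-TZVP//B3LYP-D3(BJ)/def2-SVP in the gas phase came out 7.7 kcal/mol too low.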